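The drawn step joins the substrate and the methyl vinyl ether: `[n:8]1[n:4][c:9]([n:1][n:7][c:3]1C)-c1ccc(cc1)C(N[C@@H](CC(O)=O)C(N[C@H](C(=O)OC)CC)=O)=O.[CH2:5]=[CH:11]OC>>CO[C@@H:11]1[C@:3]2(C)[N:7]=[N:1][C@:9]([CH2:5]1)([N:4]=[N:8]2)c1ccc(C(=O)N[C@H](C(=O)N[C@@H](CC)C(=O)OC)CC(O)=O)cc1`. This is a cycloaddition of an alkene to a tetrazine, as far as the bicycle that still holds nitrogen. The substrate bears a tetrazine ring made up of C9, N1, N7, C3, N8 and N4. C9 carries the aryl group, whose para position bears the amide of the side chain, and C3 carries a methyl group. In the methyl vinyl ether, C11 carries the methoxy group and C5 is the methylene end. Two bonds form, C9-C5 and C3-C11. In the product, C9 and C3 are the bridgeheads of a bicycle, and the bridges between them are the two nitrogen pairs and the C5-C11 unit. There C5-C11 becomes a single bond, N1-N7 and N8-N4 rise to double bonds, and C9-N1, C9-N4, N7-C3 and C3-N8 drop to single bonds.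

The forecaster was given the drawings, the bonds that change, the method and the questions, but no number. The forecaster reasoned that the ether oxygen would donate into the double bond. That donation should make C5 the nucleophilic end and should build positive character on C11. The forecaster judged C9 to be somewhat more electrophilic than C3, with the amide on the aryl group withdrawing electrons and the methyl on C3 acting as a mild donor. The methyl group should also hinder the approach of C11 to C3. Both effects were expected to push the same way. C9-C5 should therefore be the shorter bond at the transition state, and C3-C11 should be the longer. On the energy, the forecaster reasoned that the electron-poor ring would keep the intrinsic barrier down. The ether donor should lower it further, and the two ring substituents should raise it slightly. The forecaster argued that contacts between the partners would be partly lost at the transition state, and that this loss would add to the barrier.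

Energies and geometries were computed with OrbMol v2, a neural network potential. The potential was trained to match ωB97M-V with def2-TZVPD. Geometries and energies both carry a correction from a small network trained on like steps at the potential's target DFT level. The measure is gas-phase electronic energy, from the partners' complex. For the balance of the whole step, the computation returns an energy change of -10.1 kcal/mol from one end of the path to the other. The climb to the saddle point comes out as a 22.4 kcal/mol barrier. The blind guess of 20.0 kcal/mol for the barrier came out 2.4 kcal/mol too low. The start is one located arrangement of the partners, in one conformer, which need not be the lowest.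

The structure of the saddle point comes next. GFN2-xTB supplied the Wiberg bond orders and the charges. The two forming bonds carry a C9-C5 bond order of 0.40 at the saddle point and a C3-C11 bond order of 0.26. Around C9 the ring shows a C9-N1 bond order of 1.19 and a C9-N4 bond order of 1.18. Around C3 it shows an N7-C3 bond order of 1.24 and a C3-N8 bond order of 1.24. The two nitrogen pairs stand at an N1-N7 bond order of 1.54 and an N8-N4 bond order of 1.56. The double bond of the ether shows a C5-C11 bond order of 1.43.

Distances complete the picture. The product side shows C9-C5 at 1.55 Å at the product end and C3-C11 at 1.56 Å at the path's product end. The saddle point has C9-C5 of length 2.00 Å. The forecast of 2.07 Å for C9-C5 was 0.07 Å too long. At the other bridgehead, the computed saddle point has C3-C11 of length 2.19 Å in the transition structure. The guess of 2.42 Å for C3-C11 was 0.23 Å too long.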